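Which bonds change in `[CH2:5]=[N+:8]=[N-:9].CS(=O)(=O)/[N:3]=[CH:2]/C>>CS(=O)(=O)[N:3]1[N:9]=[N:8][CH2:5][C@@H:2]1C`, and how far does its barrier depend on the kind of calculation?

Two bonds have to be made, C5-C2 and N9-N3, while C5-N8 drops to a single bond and C2-N3 drops to a single bond. The step drawn here, read from left to right, is a 1,3-dipolar cycloaddition of a diazo compound to an imine.

Take the molecules one at a time. Diazomethane, `[CH2:5]=[N+:8]=[N-:9]`, is a chain of three heavy atoms. C5 is its methylene end, with two hydrogens, and it is doubly bonded to the central nitrogen N8. N8 carries the formal positive charge. N9, the terminal atom of the chain, carries the formal negative charge and is bonded to N8 alone, by a double bond as drawn.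

Its partner is the imine `CS(=O)(=O)/[N:3]=[CH:2]/C`, whose double bond joins C2 and N3. C2 bears a methyl group and one hydrogen. N3 bears a methylsulfonyl group, whose sulfur holds two oxygens and a methyl group of its own. The drawing places the methyl group on C2 and the methylsulfonyl group on N3 on opposite sides of that double bond.

The two ends of the diazo chain pair with the two ends of the imine double bond: C5 with C2, and N9 with N3. At the saddle point, C5, C2, N3, N9 and N8 form a ring of five atoms.

The product, `CS(=O)(=O)[N:3]1[N:9]=[N:8][CH2:5][C@@H:2]1C`, holds a five-membered ring of three nitrogens and two carbons. In it, N3 bears the methylsulfonyl group, C2 is a stereocentre bearing the methyl group and a hydrogen, C5 bears two hydrogens, and N8 and N9 are joined by a double bond and carry no formal charge.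

Electronic energies in the gas phase, barriers from the separated molecules; both levels on geometries from B3LYP-D3(BJ)/def2-SVP. 4.7 kcal/mol at B3LYP-D3(BJ)/def2-SVP, 7.0 kcal/mol at ωB97M-V/def2-TZVP: this step's barrier moves by +2.3 kcal/mol between the two. The class's own record, 54 steps computed alike: a median move of +3.2 kcal/mol, eight of ten from +2.0 kcal/mol to +4.2 kcal/mol: this step lies inside that span. For a next step of this class computed alike: add the class's median to the barrier at B3LYP-D3(BJ)/def2-SVP and allow for 1.2 kcal/mol: in eight of ten or more of these steps the sum lay that near the barrier at ωB97M-V/def2-TZVP. On this step itself 4.7 kcal/mol with the median added gives 7.9 kcal/mol, 0.9 kcal/mol from the 7.0 kcal/mol at ωB97M-V/def2-TZVP: within that allowance; without the median added the miss is 2.3 kcal/mol; this step is itself among the 54 steps counted.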